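Student: What becomes of the triple bond of this thiophene alkyne when it meets the boron chloride, and how far apart do two calculations on the step lie?

Tutor: Let us take the drawing slowly, beginning with the groups at the reacting atoms: `c1csc([C:3]#[CH:7])c1.C[B:9](C)[Cl:4]>>C[B:9](C)/[C:3](c1cccs1)=[CH:7]\[Cl:4]`. On the left, C3 carries the thiophene ring, joined through the ring carbon next to sulfur, and C7, the other end of the triple bond, carries one hydrogen. B9 carries two methyl groups and Cl4. The step drawn here, read from left to right, is a haloboration of an alkyne, boron and the halogen adding to one side over four centres. The alkyne `[CH:7]#[C:3]c1cccs1` is a thiophene with an ethynyl group, and its partner `C[B:9](C)[Cl:4]` is chlorodimethylborane. The product `C[B:9](C)/[C:3](=[CH:7]\[Cl:4])c1cccs1` is an alkene with boron on one carbon and chlorine on the other. Now the bonds. C3-B9 forms, which places boron on the carbon that bears the ring. C7-Cl4 forms at the carbon that bears the hydrogen. B9-Cl4 breaks, and Cl4 passes from boron to C7. C3-C7 is drawn triple in the alkyne and double in the product. B9 has three neighbours on each side of the step, with C3 in the place of Cl4.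

One set of geometries, optimised at B3LYP-D3(BJ)/def2-SVP, serves both levels; the energies are electronic, in the gas phase; a reaction energy is the difference between the separate, relaxed molecules of the two sides. From B3LYP-D3(BJ)/def2-SVP to ωB97M-V/def2-TZVP this step's reaction energy goes from -13.7 kcal/mol to -10.6 kcal/mol, a shift of +3.1 kcal/mol. In this class, with 62 steps counted, the median shift is +3.8 kcal/mol and eight of ten fall between +2.6 kcal/mol and +4.3 kcal/mol; this step is among those counted and lies inside that span. On a further step of the class, its reaction energy at B3LYP-D3(BJ)/def2-SVP plus 3.8 kcal/mol stands for the one at ωB97M-V/def2-TZVP, with a margin of 1.2 kcal/mol (how far that span reaches from its median); the margin tells how well the one level can stand in for the other in this class, not how accurate either is. This step by the rule: -13.7 kcal/mol plus 3.8 kcal/mol comes to -9.9 kcal/mol; the value computed at ωB97M-V/def2-TZVP is -10.6 kcal/mol; the two values lie 0.7 kcal/mol apart, inside the margin.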